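The reaction `Br[C:7]#[N+:2][O-:6].O=C1C=C(Br)C(=O)[CH:1]=[CH:4]1>>O=C1C=C(Br)C(=O)[C@H:1]2[O:6][N:2]=[C:7](Br)[C@@H:4]12` joins two partners, and the groups on the reacting atoms can be read off the drawing. In the nitrile oxide `[O-:6][N+:2]#[C:7]Br` the chain runs from bromine through C7 and N2 to O6: C7 carries the bromine atom, N2 bears the formal positive charge, and O6 bears the formal negative charge. C7-N2 is drawn as a triple bond and O6-N2 as a single bond. In the quinone `O=C1[CH:4]=[CH:1]C(=O)C(Br)=C1` the six-membered ring holds two carbonyl groups and two carbon-carbon double bonds. Bromine sits on one of these double bonds, while the other, C4-C1, carries one hydrogen atom on each of its carbons. C1 and C4 are each bonded to a carbonyl carbon. The carbonyl carbon next to C1 is also bonded to the bromine-bearing ring carbon, whereas the carbonyl carbon next to C4 is also bonded to a ring carbon that carries hydrogen. The two ends of the reacting double bond are therefore different positions in the ring. The product `O=C1C=C(Br)C(=O)[C@H:1]2[O:6][N:2]=[C:7](Br)[C@@H:4]12` shows what the step does. C7 is bonded to C4 and O6 to C1, so two bonds form, and the oxygen end of the nitrile oxide sits on the carbon whose carbonyl neighbour is bonded to the bromine-bearing carbon. A new ring of C1, O6, N2, C7 and C4 shares C4-C1 with the former quinone ring. C7 keeps its bromine atom and is joined to N2 by a double bond, O6-N2 is again drawn single, and C4-C1 drops to a single bond. C1 and C4 become stereocentres, each with its hydrogen atom. Both carbonyl groups and the bromine-bearing double bond are drawn unchanged in the product. At the saddle point the reacting atoms form a ring of five atoms.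

Each number in a solvent rests on single points at the gas-phase geometries, in electronic energy at B3LYP-D3(BJ)/def2-SVP, and is set against the gas phase; the barrier is counted from the complex of the two partners; up to 0.5 kcal/mol counts as about the same. For this saddle point the calculation finds a barrier of 10.4 kcal/mol in the gas phase. With the conductor-like model, acetonitrile raises the barrier by 0.4 kcal/mol; toluene raises it by 0.2 kcal/mol: both count as about the same as in the gas phase. With SMD, acetonitrile raises the barrier by 0.2 kcal/mol; toluene raises it by 0.3 kcal/mol: both count as about the same as in the gas phase. Which of the two continuum models is used, the conductor-like one or SMD, moves the barrier by no more than 0.5 kcal/mol for either solvent. By charge is meant the IAO charge. The labelled atoms are C7, N2 and O6 of the nitrile oxide and C1 and C4 of the quinone, and at them C7-C4 and O6-C1 form, C7-N2 passes from a triple to a double bond, and C4-C1 drops to a single bond. Signs aside, the labelled atoms bear 0.22 e less charge at the transition state than at the reactant end of the path. Take 100 steps computed alike whose labelled atoms bear over 0.10 e less charge, signs aside, at the transition state: acetonitrile in the conductor-like model lowers the barrier in 30 of them, leaves it about the same in 35 and raises it in 35; this step is among the 35 with about the same barrier; in SMD acetonitrile leaves this step's barrier about the same.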